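Exam question: what happens to the atoms of the two molecules in `COC(=O)C[NH2+:1][BH3-:8].C[C:2](C(F)(F)F)=[O:6]>>COC(=O)C[NH:1][BH2:8].C[C@@H:2](C(F)(F)F)[OH:6]`?

The step drawn here, read from left to right, is a transfer of two hydrogens from an amine borane to a carbonyl group.

Two bonds have to be made, H1-O6 and H8-C2, and two have to be broken, H1-N1 and B8-H8. On the left stand two molecules. The amine borane has a methyl ester group joined through a methylene group to N1. N1 carries a formal positive charge and two hydrogens, H1 among them, and is bonded to B8. B8 carries a formal negative charge and three hydrogens, H8 among them. The ketone has C2 as its carbonyl carbon, double-bonded to O6 and flanked by a methyl group and a trifluoromethyl group. H8 passes from B8 to C2, and H1 passes from N1 to O6. C2-O6 drops to a single bond. On the right stand two neutral molecules. In the first, N1 carries the methylene group, one hydrogen and B8, and B8 carries two hydrogens; neither atom has a formal charge. The second is an alcohol: C2 bears the methyl group, the trifluoromethyl group, the former H8 and O6, and O6 bears the former H1. C2 is drawn as a stereocentre with one defined configuration.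

One set of geometries, optimised at B3LYP-D3(BJ)/def2-SVP, serves both levels; the comparison is of electronic energies in the gas phase; a reaction energy is the difference between the separate, relaxed molecules of the two sides. From M06-2X/def2-TZVP to ωB97M-V/def2-TZVP this step's reaction energy goes from -29.1 kcal/mol to -26.5 kcal/mol; that is a shift of +2.6 kcal/mol. For this class (296 counted steps), the shift has its median at +2.3 kcal/mol; +2.0 kcal/mol to +2.7 kcal/mol holds eight of ten; among those counted, this step lies inside that span. For a further step in this class, add 2.3 kcal/mol to its reaction energy at M06-2X/def2-TZVP to estimate the one at ωB97M-V/def2-TZVP, with a margin of 0.4 kcal/mol, that span's farthest reach from its median; such a margin covers the move from one level to the other and says nothing of the error left at the second. For this step the rule yields -29.1 kcal/mol plus 2.3 kcal/mol, that is -26.8 kcal/mol, against -26.5 kcal/mol at ωB97M-V/def2-TZVP, a gap of 0.3 kcal/mol, inside the margin.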